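The groups at the reacting atoms can be read straight off the drawing: `CC(=O)[C:3]#[N+:7][N-:2]C.[CH:5]#[CH:8]>>CC(=O)[c:3]1[n:7][n:2](C)[cH:8][cH:5]1`.

As drawn, from left to right, this step is a 1,3-dipolar cycloaddition of a nitrile imine to an alkyne.

On the left, the nitrile imine `C[N-:2][N+:7]#[C:3]C(C)=O` offers a chain of three reacting atoms: C3, N7 and N2. C3 carries an acetyl group, which puts a ketone carbonyl right next to that carbon, and C3 has no hydrogen. N2 carries a methyl group and the formal negative charge. N7, in the middle, carries the formal positive charge and no substituent; it is joined to C3 by a triple bond and to N2 by a single bond. The other partner, `[CH:5]#[CH:8]`, is plain acetylene: C5 and C8 are joined by a triple bond, and each carries one hydrogen and nothing else. Only the labels tell its two ends apart.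

Now for what has to change. Two bonds form: C3-C5 joins the carbon bearing the acetyl group to one acetylene carbon, and N2-C8 joins the nitrogen bearing the methyl group to the other. No bond breaks as drawn. C3-N7 and C5-C8 are triple bonds in the reactants and ring bonds in the product, and N7-N2 is drawn as a single bond on both sides. At the saddle point the reacting atoms form a ring of five atoms: C3, N7, N2, C8 and C5.

The product `CC(=O)[c:3]1[cH:5][cH:8][n:2](C)[n:7]1` keeps every group where it was. The acetyl group stays on C3, which now stands between N7 and C5. The methyl group stays on N2, which now stands between N7 and C8. C5 and C8 each keep their hydrogen, and N7 stays bare, bonded to C3 and N2. The formal charges of the nitrile imine are gone from the drawing. In the finished molecule the two nitrogens sit side by side in a five-membered ring, a pyrazole.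

Energies are electronic, at B3LYP-D3(BJ)/def2-SVP in the gas phase, counted from the complex of the two partners; how far a bond has come means the share made of its change in Wiberg bond order between the path's two ends. This step's barrier is 6.7 kcal/mol and its reaction energy -110.2 kcal/mol. The saddle point in numbers: C3-C5 2.22 Å (bond order 0.21) and N2-C8 2.73 Å (bond order 0.11).

There the two forming bonds have come 12% of their way on the mean; in its class, 149 steps computed alike, the median is 15% and eight of ten lie between 13% and 17%: this step lies at the lower edge of that span, within a point of its end. Of these steps the half with a reaction energy of -107.9 kcal/mol or under has its saddle points at a median of 14%, the other half at 16%: 2 points apart, the more downhill half the less far along, but step by step the tie is weak (a correlation of +0.44 between reaction energy and progress; under +0.50): in this class the two halves do not part clearly; this step is of the more downhill half. Beside two other classes computed alike, from the most downhill on, each with its median reaction energy and the median of how far the bonds have come at its saddle points: this step's class, 149 steps: -107.9 kcal/mol, 15%; a [2+2] cycloaddition of two ketenes to a 4-alkylidene beta-lactone (the diketene type), 251 steps: -30.8 kcal/mol, 33%; a [1,5]-sigmatropic shift of a silyl group around a cyclopentadiene ring, 152 steps: +1.4 kcal/mol, 51%. Eight of ten or more of the steps of this step's class keep within 2 points of its median; allow for as much on a next step of the class.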